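Which runs ahead here, the loss of the amine or the arrival of the carbon at nitrogen? I start from the drawing: `C[N+:1](C)(C)[N-:8][C:5](=[O:9])[CH2:7]c1ccoc1>>C[N:1](C)C.c1cc([CH2:7][N:8]=[C:5]=[O:9])co1`. The step drawn here, read from left to right, is a Curtius-type rearrangement of an N-acyl aminimide, the carbon group passing from the acyl carbon to nitrogen as the tertiary amine leaves.

N1 carries three methyl groups and the formal plus charge. N8 carries the formal minus charge and is bonded to N1 and to the acyl carbon C5. C5 also holds O9 and the methylene carbon C7. C7 holds a five-membered ring with one oxygen in it.

Now the bookkeeping. C7-N8 forms. C7-C5 breaks. N8-N1 breaks. C5-N8 rises to a double bond. N1 leaves with its three methyl groups as a neutral amine.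

Do these changes share one saddle point? How stretched is each bond there? How far has each one come? Where does the charge on N1 go? How high is the climb, and where does the step end?

I settle the shape at once: the path has a single stage. The saddle point carries a single imaginary frequency of 512i cm-1. The structure on the left has C7-C5 at 1.53 Å at the reactant end of the path and N8-N1 at 1.47 Å. The product has C7-N8 at 1.44 Å at the product end of the path. The saddle point itself has C7-N8 at 2.09 Å and C7-C5 at 1.83 Å and N8-N1 at 2.20 Å at the transition state.

Lengths give me distance. For progress I need bond orders. The bond orders are of Wiberg's kind, in the IAO basis and the charges are IAO charges, at B3LYP-D3(BJ)/def2-SVP. Now the two bonds of my opening question. N8-N1 stands at 74% of its change in bond order at the transition state, and C7-N8 stands at 28% of its change in bond order. Along the path C7-N8 lags behind N8-N1.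

And the bond from C7 to the acyl carbon? C7-C5 stands at 51% of its change in bond order at the transition state. At the transition state, N8-N1 is further along than C7-C5.

Where does the saddle point lie between the two ends? On average the three forming and breaking bonds stand at 51% of their change in bond order at the transition state, and the transition state is central.

Back to N1. In the calculation I find N1 with a charge of 0.17 e at the reactant end of the path and N1 with a charge of -0.11 e at the transition state.

Now the energy. The level is PBE0-D3(BJ)/def2-TZVP//B3LYP-D3(BJ)/def2-SVP in the gas phase, the energies are given in electronic energy and a barrier is counted from the minimum at the reactant end of the path, unless something else is named. The calculation gives a 33.1 kcal/mol barrier at PBE0-D3(BJ)/def2-TZVP//B3LYP-D3(BJ)/def2-SVP in the gas phase, in electronic energy, above the minimum at the reactant end of the path. The step closes with a -21.1 kcal/mol reaction energy at PBE0-D3(BJ)/def2-TZVP//B3LYP-D3(BJ)/def2-SVP in the gas phase, in electronic energy, between the minima at the two ends of the path.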